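What separates the chair path from the boat path when this sulfide rearranges, and how high does each barrier stand?

Let us begin with the drawing, `Fc1c(F)c(F)c([C:1]([S:7][CH2:3][CH:8]=[CH2:5])=[CH2:2])c(F)c1F>>Fc1c(F)c(F)c([C:1](=[S:7])[CH2:2][CH2:5][CH:8]=[CH2:3])c(F)c1F`. In the reactant, `Fc1c(F)c(F)c([C:1]([S:7][CH2:3][CH:8]=[CH2:5])=[CH2:2])c(F)c1F`, C1 carries a pentafluorophenyl ring and the sulfur S7, and a double bond joins it to the methylene end C2. On the far side of S7 stands an allyl group: C3 is the methylene bonded to sulfur, C8 is the middle carbon, and C5 is the methylene at the other end. Apart from the pentafluorophenyl ring, the chain of reacting atoms carries hydrogens alone.

Now read what has to change. C2-C5 forms and S7-C3 breaks. In the product, `[CH2:3]=[CH:8][CH2:5][CH2:2][C:1](=[S:7])c1c(F)c(F)c(F)c(F)c1F`, C1-S7 has risen to a double bond and C2-C1 has dropped to a single bond. At the other end, C3-C8 has risen to a double bond and C8-C5 has dropped to a single bond. So the fork here lies in the shape alone: both paths make and break the same bonds and reach the same product. At the transition state the reacting atoms form a ring of six atoms. On one path they lie roughly as in the boat form of cyclohexane, on the other roughly as in the chair form.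

From the structures alone, a forecaster would weigh these two shapes against each other. The forecaster reasoned that the boat would force eclipsing and a contact between C8 and C1 that the chair would avoid. The forecaster argued that the long carbon-sulfur bonds and the small angles at sulfur would loosen the ring and flatten the difference between the shapes. The forecaster expected that the chair path would keep the lower barrier, with a gap smaller than for oxygen in the ring.

Now to the calculation: here the level is ωB97M-V/def2-TZVP//B3LYP-D3(BJ)/def2-SVP in the gas phase, energies are told in electronic energy and a barrier is measured from the reactant at its lowest located minimum, save where something else is named. The blind forecast that the chair path would have the lower barrier holds: the barrier in electronic energy above the reactant at its lowest located minimum at ωB97M-V/def2-TZVP//B3LYP-D3(BJ)/def2-SVP in the gas phase on the chair path, 25.9 kcal/mol, is lower than that on the boat path, 32.2 kcal/mol. As for the size of the gap, the blind forecast of 2.5 kcal/mol for the gap by which the chair path would lie below the other, both barriers taken in electronic energy above the reactant at its lowest located minimum at ωB97M-V/def2-TZVP//B3LYP-D3(BJ)/def2-SVP in the gas phase, came out 3.8 kcal/mol too small.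

Setting the two barriers side by side, the barrier in electronic energy above the reactant at its lowest located minimum at ωB97M-V/def2-TZVP//B3LYP-D3(BJ)/def2-SVP in the gas phase of the boat path lies 6.3 kcal/mol above that of the chair path, and the chair path is favoured over the boat path, of the paths computed. With the method behind the geometries, the barrier in electronic energy above the reactant at its lowest located minimum at B3LYP-D3(BJ)/def2-SVP in the gas phase on the boat path, 24.1 kcal/mol, is higher than that on the chair path, 19.1 kcal/mol. Now the end of each path: the reaction energy in electronic energy between the reactant and the product, each at its lowest located minimum at ωB97M-V/def2-TZVP//B3LYP-D3(BJ)/def2-SVP in the gas phase on the chair path, -1.7 kcal/mol, and that on the boat path, -1.7 kcal/mol, are about the same.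

Next, look at the two saddle points themselves. The boat saddle point shows lengths of 2.19 Å for C2-C5 and 2.43 Å for S7-C3 at the boat transition state. The chair saddle point shows lengths of 2.12 Å for C2-C5 and 2.33 Å for S7-C3 at the chair transition state. The transition state is central in both paths.

To say how far the bonds have come, we need a measure, and the bond orders are of Wiberg's kind, in the IAO basis, at B3LYP-D3(BJ)/def2-SVP. On that measure, the mean share of their change in bond order that the two forming and breaking bonds have made at the chair transition state, 47%, and that at the boat transition state, 49%, are about the same. For the balance between the two bonds, the synchronicity at the chair transition state, 0.93, is larger than that at the boat transition state, 0.82.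

And the C2-C5 distance at the transition state, how does it go with the barrier?

In this pair the lower barrier in electronic energy above the reactant at its lowest located minimum at ωB97M-V/def2-TZVP//B3LYP-D3(BJ)/def2-SVP in the gas phase goes with the shorter C2-C5 distance at the transition state.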